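Student: Here is the step: `CC(=O)OC[C:1](=[C:5]=[O:8])[C:6](C)=[O:10].C[C:4]#[CH:2]>>CC(=O)OC[c:1]1[c:5](=[O:8])[c:4](C)[cH:2][o:10][c:6]1C`. Which bonds change, how high is the barrier, and what does the transition state look like?

Tutor: On seeing these structures the forecaster thought that the ketene carbon C5 would be strongly electrophilic. It reasoned that the acetyl group on C1 would add to this through conjugation. Let us set out the drawing before we follow that thought further. The step drawn here, read from left to right, is a [4+2] cycloaddition of an alpha-oxoketene with an alkyne to a 4H-pyran-4-one. Partner A is `CC(=O)OC[C:1](=[C:5]=[O:8])[C:6](C)=[O:10]`, which bears C1, C5, C6, O8 and O10, and partner B is `[CH:2]#[C:4]C`, which bears C2 and C4.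

Now read the structures slowly. Two bonds form: O10-C2 and C5-C4. In partner A the atoms O10, C6, C1 and C5 make a chain, and C2 and C4 of partner B close it. The drawn product holds a ring of six atoms, with O8 on C5 outside the ring. The acetoxymethyl group stays on C1, a methyl group stays on C6, and partner B brings a methyl group on C4 and a hydrogen on C2.

Back to the forecaster's reasoning. It reasoned that the alkyne pi bond would act as the nucleophile. The forecaster pictured electron flow starting at C5-C4, with C4 attacking C5. It expected positive character to develop on C2, and it expected the ketone oxygen O10 to capture that carbon afterwards. The forecaster concluded that C5-C4 should be short at the transition state while O10-C2 should still be long. It guessed a definite distance for each.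

For the barrier, the forecaster argued that the drawn orientation would put the positive charge on the terminal carbon C2. It judged that orientation to be the less favourable one, and it expected a barrier somewhat above that of the other orientation. The forecaster thought alkynes poorer partners than heteroatom ones. It reasoned that the closing ring would have recovered little stabilisation at the transition state. The forecaster inferred a value for the barrier from these points.

For the look of the transition state, the forecaster reasoned that the step should release much energy, but that the ketene would demand substantial bond formation at C5. It concluded that the transition state should sit around the middle of the path.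

Now let us walk along the computed path. The path has a single stage, and its saddle point has a single imaginary frequency of 465i cm-1. Take the carbon-carbon contact. The optimised structure has a C5-C4 distance of 2.01 Å at the transition state. The forecast of 1.95 Å for C5-C4 is 0.06 Å shorter than the calculated value and counts as a hit. The carbon-oxygen contact shows an O10-C2 distance of 2.19 Å. The forecast of 2.45 Å for O10-C2 is 0.26 Å longer than the calculated value. For scale, the calculation reaches a C5-C4 distance of 1.47 Å at the product end of the path and an O10-C2 distance of 1.35 Å.

Distances alone leave open how much bonding exists at the saddle point, so we turn to bond orders. The bond orders are of Wiberg's kind, in the IAO basis and the charges are IAO charges, at B3LYP-D3(BJ)/def2-SVP. Inside partner A, the chain has a bond order of 1.23 for C6-C1 at the transition state, a bond order of 1.38 for C1-C5 and a bond order of 1.59 for O10-C6. The ketene end carries a bond order of 1.91 for C5-O8, and the alkyne of partner B carries a bond order of 2.42 for C2-C4. Then come the two new bonds. The bond order of O10-C2 at the transition state, 0.20, is smaller than that of C5-C4, 0.38. O10-C2 has covered 18% of the way to its product bond order at the transition state, and C5-C4 has covered 36% of the way to its product bond order. On average the two forming bonds stand at 27% of their change in bond order. C5-C4 is further along than O10-C2 at the transition state. The balance between the two new bonds comes out as a synchronicity of 0.68 at the transition state. The imaginary mode speaks to the same question: of the stretching of the two forming bonds in the imaginary mode, C5-C4 makes up 77%. That brings us to the look of the saddle point as a whole: the blind forecast that the transition state would be central does not hold: this is an early transition state.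

Energies are the last stretch, and one convention covers them. The level is ωB97M-V/def2-TZVP//B3LYP-D3(BJ)/def2-SVP in the gas phase and the energies are given in electronic energy, unless something else is named; a barrier is counted from the separated molecules. Across the whole step, the calculation arrives at a reaction energy in electronic energy between the separate, relaxed molecules of the two sides at ωB97M-V/def2-TZVP//B3LYP-D3(BJ)/def2-SVP in the gas phase that comes to -56.0 kcal/mol. Next, the frontier orbitals of the two molecules. Partner A has the HOMO of partner A at -6.9 eV at B3LYP-D3(BJ)/def2-SVP and the LUMO of partner A at -1.6 eV at B3LYP-D3(BJ)/def2-SVP. Partner B has the HOMO of partner B at -7.3 eV at B3LYP-D3(BJ)/def2-SVP and the LUMO of partner B at 1.3 eV at B3LYP-D3(BJ)/def2-SVP. Two pairings are open to them. The gap from the HOMO of partner A to the LUMO of partner B at B3LYP-D3(BJ)/def2-SVP, 8.2 eV, is larger than the gap from the HOMO of partner B to the LUMO of partner A at B3LYP-D3(BJ)/def2-SVP, 5.7 eV.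

What does it cost to bend the two molecules into their saddle-point shapes? The electronic distortion energy of partner A at B3LYP-D3(BJ)/def2-SVP in the gas phase, 25.6 kcal/mol, is larger than that of partner B, 10.6 kcal/mol. Set against that cost is an electronic interaction energy of -14.6 kcal/mol between the two distorted partners at the transition state at B3LYP-D3(BJ)/def2-SVP in the gas phase. The 25.6 kcal/mol of electronic energy to distort partner A, the 10.6 kcal/mol of electronic energy to distort partner B and the electronic interaction energy of -14.6 kcal/mol between them add up to the barrier of 21.6 kcal/mol in electronic energy above the separated molecules at B3LYP-D3(BJ)/def2-SVP in the gas phase.

Your remaining question was the height of the climb, and the answer is a barrier of 29.0 kcal/mol in electronic energy above the separated molecules at ωB97M-V/def2-TZVP//B3LYP-D3(BJ)/def2-SVP in the gas phase. The blind forecast of 24.0 kcal/mol for the barrier in electronic energy above the separated molecules at ωB97M-V/def2-TZVP//B3LYP-D3(BJ)/def2-SVP in the gas phase lies 5.0 kcal/mol under the calculated value.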